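On the left of `CC(=O)/[CH:2]=[CH:3]/[CH2:5][SiH:7](C)C>>CC(=O)[C@@H:2]([CH:3]=[CH2:5])[SiH:7](C)C`, a silyl group sits on C5: Si7 carries one hydrogen and two methyl groups, and C5 is a methylene carbon with two hydrogens of its own. C5 is joined to C3, and C3 is joined by a double bond to C2. An acetyl group sits on C2, its carbonyl carbon bonded directly to that atom. C2 and C3 each carry one hydrogen, and the double bond between them is drawn trans, with the acetyl group and C5 on opposite sides. The carbon chain runs to five atoms, from the acetyl methyl to C5, with silicon at its end, and neither side of the reaction holds a ring.

The step drawn here, read from left to right, is a 1,3-silyl shift of an allylsilane.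

Silicon is the atom that changes its carbon partner. Si7-C5 breaks and Si7-C2 forms, one bond lost and one bond new. Between those two carbons, C5-C3 rises to a double bond and C3-C2 drops to a single bond. Si7 keeps its hydrogen and its two methyl groups, and the acetyl group stays on C2, with its carbonyl drawn the same on both sides. No atom joins or leaves, so the two sides are isomers. In the product, C2 bears the acetyl group, Si7, C3 and one hydrogen, four different groups, and the drawing gives it one configuration. C3 and C5 now make up a terminal vinyl group.

Gas phase, electronic energies, barriers from the reactant at its lowest located minimum; the geometries come from B3LYP-D3(BJ)/def2-SVP.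

Between B3LYP/def2-SVP and B3LYP-D3(BJ)/def2-SVP this step's barrier moves by -2.2 kcal/mol: from 45.1 kcal/mol to 42.9 kcal/mol.

Over 138 steps of the class, computed alike, that change has a median of -1.6 kcal/mol; its middle eight tenths run from -2.6 kcal/mol to -0.4 kcal/mol: this step lies inside that span.

In eight of ten or more of these steps the class's median, added to the barrier at B3LYP/def2-SVP, gave the barrier at B3LYP-D3(BJ)/def2-SVP to within 1.2 kcal/mol: on a next step of the class computed alike allow for that much.

For this step too the sum came within the allowance: 43.5 kcal/mol, 0.6 kcal/mol from its barrier at B3LYP-D3(BJ)/def2-SVP; without the median added the miss is 2.2 kcal/mol; this step is itself among the 138 steps counted.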